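Which bonds have to be made and broken in `[Cl:1][C:3][Cl:6].CC(C)(c1cccc([N+](=O)[O-])c1)[C:7]#[CH:2]>>CC(C)(c1cccc([N+](=O)[O-])c1)[C:7]1=[CH:2][C@@:3]1([Cl:1])[Cl:6]`, and how far does the barrier of this step depend on the kind of calculation?

The step drawn here, read from left to right, is an addition of a singlet carbene to an alkyne (a cyclopropene forms).

Two bonds have to be made: C3-C2 and C3-C7. None of the drawn bonds has to break outright. C2-C7 changes its order: it is a triple bond in the alkyne and a double bond in the product. Now look at each molecule in turn. One partner is dichlorocarbene, `[Cl:1][C:3][Cl:6]`: a single carbon, C3, holding two chlorine atoms, Cl1 and Cl6. C3 is bonded to those two atoms alone, which leaves it two bonds short of the four it has in the product. The other partner, `[CH:2]#[C:7]C(C)(C)c1cccc([N+](=O)[O-])c1`, is a terminal alkyne. C2 is its end carbon and bears one hydrogen. C7 is the inner alkyne carbon and bears a quaternary carbon. That quaternary carbon holds two methyl groups and a benzene ring, and the ring carries a nitro group meta to the point of attachment. The methyl groups, the benzene ring and the nitro group lie outside the set of atoms whose bonds change, and none of them is bonded to C2, C3 or C7. What is new in the product, `CC(C)([C:7]1=[CH:2][C:3]1([Cl:1])[Cl:6])c1cccc([N+](=O)[O-])c1`, is a three-membered ring of C2, C3 and C7, with the double bond inside it between C2 and C7. C3 now bears Cl1 and Cl6 as well as its two ring bonds, C2 keeps its hydrogen, and C7 keeps the quaternary carbon.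

On geometries from B3LYP-D3(BJ)/def2-SVP throughout: electronic energies in the gas phase, with barriers from the complex of the two partners. The two molecules first bind to a complex that lies 6.9 kcal/mol below them at B3LYP-D3(BJ)/def2-SVP; the saddle point lies above that complex and 3.6 kcal/mol below the separated molecules: hence the barriers here count from the complex. Keep basis-set superposition in mind: with a double-zeta basis, partners that sit close use each other's basis functions, so the complex and the saddle point both come out a few kcal/mol too low relative to the separated molecules. From B3LYP-D3(BJ)/def2-SVP to ωB97M-V/def2-TZVP this step's barrier goes from 3.3 kcal/mol to 6.9 kcal/mol: by +3.6 kcal/mol. Over 111 steps of the class, computed alike, that change has a median of +3.5 kcal/mol; its middle eight tenths run from +2.4 kcal/mol to +5.5 kcal/mol: this step lies inside that span. In eight of ten or more of these steps the class's median, added to the barrier at B3LYP-D3(BJ)/def2-SVP, gave the barrier at ωB97M-V/def2-TZVP to within 2.0 kcal/mol: on a next step of the class computed alike allow for that much. For this step the sum is 6.8 kcal/mol and the barrier at ωB97M-V/def2-TZVP 6.9 kcal/mol: 0.1 kcal/mol apart, within the allowance; with nothing added the two barriers lie 3.6 kcal/mol apart; this step is itself among the 111 steps counted.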